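`CO[C:7]([C:5](C)=[CH2:4])=[CH2:1].[CH2:6]=[O:9]>>CO[C:7]1=[C:5](C)[CH2:4][CH2:6][O:9][CH2:1]1`

`C[C:5](=[CH2:4])[C:7](Cl)=[CH2:1].[CH2:6]=[O:9]>>C[C:5]1=[C:7](Cl)[CH2:1][O:9][CH2:6][CH2:4]1`

The two reactions shown share their class: either one, taken from left to right as drawn, is a hetero-Diels-Alder reaction of a diene with a heterodienophile.

The single change between the two structures is the group on C7: the methoxy member carries a methoxy group there, the chloro member a chlorine atom. On the left-hand side of each reaction stand two molecules: formaldehyde, with its double bond C6-O9, and a four-carbon diene with double bonds C7-C1 and C4-C5, a methyl group on C5 and the varied group on C7. On the right-hand side stands one molecule, a six-membered ring with one oxygen atom, O9. In both reactions two bonds form, C4-C6 and C1-O9, and these close the ring. C5-C7 rises to a double bond, while C4-C5, C7-C1 and C6-O9 each drop to a single bond. The varied group sits on C7 on both sides, an atom whose bonds change, and next to C1, which carries the new bond to O9.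

Two reaction energies within 1.0 kcal/mol of each other are too close to call; otherwise the more negative one is named as the lower; the same structures, those optimised at B3LYP-D3(BJ)/def2-SVP, are used at both levels; for both members the reaction energy is taken between the separate, relaxed molecules of the two sides, right-hand side less left-hand side; the four reaction energies are electronic energies, computed for the gas phase.

At B3LYP-D3(BJ)/def2-SVP the reaction energy of the methoxy member is -28.0 kcal/mol and that of the chloro member -34.6 kcal/mol; the chloro member's reaction energy is the lower of the two, by 6.6 kcal/mol.

The reaction energies at ωB97M-V/def2-TZVP are -27.4 kcal/mol (the methoxy member) and -34.0 kcal/mol (the chloro member); the difference comes to 6.6 kcal/mol, and the lower value belongs to the chloro member.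

The difference, the chloro member's reaction energy less the methoxy member's, is what a formal exchange would cost or give: the chloro member's reaction forwards together with the methoxy member's backwards.

The step from B3LYP-D3(BJ)/def2-SVP to ωB97M-V/def2-TZVP changes the reaction energy of the methoxy member by +0.6 kcal/mol and that of the chloro member by +0.6 kcal/mol; the difference is -6.6 kcal/mol both times: unchanged to the tenth.

The count for this class covers 1,499 pairs built from 1,358 reactions: a reaction energy shifts by 1.3 kcal/mol in the median, a difference by 0.5 kcal/mol (sizes only); eight in ten differences change by 1.3 kcal/mol at most; of 1,075 pairs with a lower member at B3LYP-D3(BJ)/def2-SVP, that member is still the lower at ωB97M-V/def2-TZVP in 960, the other one in 2, and the call is too close in 113; this pair is one of the pairs counted for the class.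

For one more pair from the class, take the difference at ωB97M-V/def2-TZVP to be its value at B3LYP-D3(BJ)/def2-SVP: within 1.3 kcal/mol of that value eight times out of ten; the lower member stays the lower in 960 of 1,075 pairs that can be ranked; for a single reaction energy the median shift is 1.3 kcal/mol: at least twice a difference's 0.5 kcal/mol; agreement between the two settings is counted; the accuracy of either level is a separate matter.

In this pair the difference is the same to the tenth at both settings, within the rule's 1.3 kcal/mol; and the chloro member keeps the lower reaction energy from B3LYP-D3(BJ)/def2-SVP to ωB97M-V/def2-TZVP.

How often such an estimate holds was counted on some computed cases of the class; for further cases it may hold less often.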